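Which groups sit on the reacting atoms of `C=[CH:1][O:7][CH:8](C)[O:2]C>>C[CH:8]=[O:7].C=[CH:1][O:2]C`? C1 is the inner carbon of a vinyl group: it bears one hydrogen, a double bond to a methylene end, and O7. O7 links this vinyl group to C8. C8 bears one hydrogen, a methyl group and O2, and O2 carries a methyl group of its own.

This step is classed by the bonds that change in it: a carbon-oxygen bond forms, two carbon-oxygen bonds break and a carbon-oxygen single bond becomes a double bond; the other members are steps that start from one molecule, taken from two public data sets and computed anew, that share this pattern. Of a structure only the changing bonds, and which of them have an atom in common, decide on membership; 10 non-hydrogen atoms is the largest member's size.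

What kind of molecule is the reactant? `C=[CH:1][O:7][CH:8](C)[O:2]C` is one open-chain molecule with no ring as drawn. Its centre is C8, a carbon with two oxygens on it: O7 on the vinyl side and O2 of a methoxy group.

Which bonds change between these atoms? C1-O7 breaks, which parts the vinyl group from O7. C8-O2 breaks, which parts the methoxy group from C8. C1-O2 forms, and this new bond joins the methoxy oxygen to the vinyl carbon. C8-O7 rises to a double bond.

Which atoms make up the ring at the saddle point? The reacting atoms C1, O7, C8 and O2 form a ring of four atoms there.

What is new on the right-hand side? One molecule has become two. In acetaldehyde, `C[CH:8]=[O:7]`, C8 now bears one oxygen, O7, as a carbonyl group. In methyl vinyl ether, `C=[CH:1][O:2]C`, C1 now bears O2 in the place of O7.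

The two barriers are taken from the minimum at the reactant end of the path; one level serves throughout, B3LYP-D3(BJ)/def2-SVP, for geometries and harmonic frequencies too; free energies are for an ideal gas at 1 atm, 298.15 K; in this class one molecule passes through the saddle point. Zero-point energy, thermal enthalpy and entropy all change on the way up; the first two changes, and minus the temperature times the third, make the electronic barrier a free energy of activation. This step has an electronic barrier of 68.7 kcal/mol; in free energy it stands at 66.2 kcal/mol: a correction of -2.5 kcal/mol. The class is counted over 110 steps: their median correction is -2.1 kcal/mol, and four in five of them fall between -3.4 kcal/mol and -0.9 kcal/mol; the step told here lies inside that range. With only the electronic barrier of a further step in hand: take off 2.1 kcal/mol, keep 1.3 kcal/mol as margin; at least four of five counted steps lay inside. Tried on this step: 68.7 kcal/mol with 2.1 kcal/mol taken off comes to 66.6 kcal/mol; the calculation gives 66.2 kcal/mol: 0.4 kcal/mol off, inside the margin.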